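In `[CH2:9]=[S+:7][O-:1].C1C[CH:3]=[CH:5]C1>>C1C[C@H:3]2[CH2:9][S:7][O:1][C@H:5]2C1`, the bonds to be made are C9-C3 and O1-C5, while C9-S7 and C3-C5, both double as drawn, each drop to a single bond. As drawn, from left to right, this step is a 1,3-dipolar cycloaddition of a sulfine (a thiocarbonyl oxide) to an alkene. The sulfine has a methylene end at C9, carrying two hydrogens and double-bonded to S7; S7 bears the positive formal charge, and O1, singly bonded to S7, bears the negative formal charge. The alkene is cyclopentene, whose C3 and C5 each carry one hydrogen and one methylene group of the ring. The product has a new ring through C9, S7, O1, C5 and C3, which shares C3-C5 with the carbocycle; it is drawn without formal charges, and C3 and C5 are now stereocentres.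

The two barriers are taken from the separated molecules; one level serves throughout, B3LYP-D3(BJ)/def2-SVP in the gas phase, for geometries and harmonic frequencies too; in this class two molecules meet at the saddle point. The zero-point energy is the vibrational energy left at absolute zero; the saddle point's share less the starting point's is added to the electronic barrier. This step's barrier goes from 7.4 kcal/mol in electronic energy to 9.0 kcal/mol with zero-point energy: by +1.6 kcal/mol. The class is counted over 491 steps: their median correction is +1.5 kcal/mol, and four in five of them fall between +1.3 kcal/mol and +1.8 kcal/mol; the step told here lies inside that range. The rule to carry over: electronic barrier plus 1.5 kcal/mol gives the barrier with zero-point energy, within 0.3 kcal/mol for at least four in five counted steps. 7.4 kcal/mol plus 1.5 kcal/mol makes 8.9 kcal/mol; computed: 9.0 kcal/mol; the gap, 0.1 kcal/mol, lies inside the margin. Oxidised sulfur needs a larger basis than def2-SVP. On the same geometries the more reliable ωB97M-V/def2-TZVP gives this step an electronic barrier of 18.0 kcal/mol.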